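Notes to self on the formyl shift in `C/[C:7](O)=[C:2](/C)[NH:5][CH:8]=O`. The bonds that change lie in a ring of four atoms: C7, C2, N5 and C8. In the reactant, with labels `C/[C:7](O)=[C:2](/C)[NH:5][CH:8]=O`, three of the four edges of that ring are already bonds. C7 and C2 share the double bond of the enol, C2 carries N5, and N5 carries the formyl carbon C8. The fourth edge, from C8 back to C7, is open. C7 also bears a hydroxyl group and a methyl group, and C2 bears a methyl group.

The product is `[H]/[N:5]=[C:2](\C)[C:7](C)(O)[CH:8]=O`. Reading the two drawings against each other: C7-C8 forms, N5-C8 breaks, N5-C2 rises to a double bond, and C7-C2 drops to a single bond. The formyl group leaves nitrogen and ends up on carbon. N5 keeps its hydrogen and becomes an imine nitrogen. C7 ends with four single bonds, to the hydroxyl oxygen, its methyl group, C2 and C8.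

Questions to carry along the path. Do the new bond to C7 and the old bond to N5 change in one go, or one after the other? Where on the way does the transition state lie? How high is the barrier?

Conventions for everything below: the bond orders are of Wiberg's kind, in the IAO basis and the charges are IAO charges. For the energies, barriers are counted from the minimum at the reactant end of the path; unless something else is named they are given in electronic energy, in the gas phase, at B3LYP-D3(BJ)/def2-SVP.

Walk from the reactant end. The thing to watch is C8, which sits between the nitrogen it is leaving and the carbon it is heading for. On the way up, at 26% of the stretch of the path in which the bonds change the electronic energy at B3LYP-D3(BJ)/def2-SVP in the gas phase is 57.3 kcal/mol above the minimum at the reactant end of the path, with C7-C8 at 2.19 Å (bond order 0.22), N5-C8 at 1.45 Å (0.99).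

Next thing to look at is the top. Here the transition state comes at 38% of the stretch of the path in which the bonds change. The climb to it comes out as a 60.7 kcal/mol barrier in electronic energy above the minimum at the reactant end of the path at B3LYP-D3(BJ)/def2-SVP in the gas phase. A single-point energy on the same geometry yields a 61.0 kcal/mol barrier in electronic energy above the minimum at the reactant end of the path at ωB97M-V/def2-TZVP//B3LYP-D3(BJ)/def2-SVP in the gas phase.

Now the sequence of the two bonds at C8. According to the computed bond orders, along the path N5-C8 lags behind C7-C8. To pin that down with positions, C7-C8 is half changed at 41% of the stretch of the path in which the bonds change, and N5-C8 is half changed at 57% of that stretch.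

Does the path pause anywhere between those two marks? On that, the path runs in one stage.

Last stop is the product end. What to check there is how C8 stands toward its two partners, and where the energy is. For this end the calculation finds that at 99% of the stretch of the path in which the bonds change the electronic energy at B3LYP-D3(BJ)/def2-SVP in the gas phase is 23.7 kcal/mol above the minimum at the reactant end of the path, with C7-C8 at 1.56 Å (bond order 0.90), N5-C8 at 2.27 Å (0.10).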